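What happens in `C/[N+:6]([CH2-:1])=[CH:4]\c1ccccc1.FC[C:5]#[CH:3]>>C[N:6]1[CH2:1][CH:3]=[C:5](CF)[C@H:4]1c1ccccc1`, how much energy does it cost, and how does the transition state look?

The forecaster's first thought on seeing these structures was that the ylide should be a high-lying, electron-rich dipole. It reasoned that the fluoromethyl group should lower the acceptor orbital of the alkyne a little. Let us fix the names before going on. The step drawn here, read from left to right, is a 1,3-dipolar cycloaddition of an azomethine ylide to an alkyne. Partner A is `[CH2-:1]/[N+:6](C)=[CH:4]/c1ccccc1`, which bears C1, C4 and N6, and partner B is `[CH:3]#[C:5]CF`, which bears C3 and C5. The methylene end C1 and the phenyl-bearing C4 are both bonded to N6, which also carries the methyl group. C3 is the terminal alkyne carbon, and C5 bears the fluoromethyl group. C1-C3 and C4-C5 form, so a ring of five atoms closes.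

Now back to the forecaster's reasoning, one step at a time. The forecaster judged the pairing of dipole and alkyne favourable. It also expected the bending of the alkyne to cost something. The forecaster inferred a figure for the barrier above the complex from those two thoughts.

For the lengths, the two ends of the dipole were weighed apart. The forecaster reasoned that C1 should be the more nucleophilic end. It expected the less substituted carbon C3 to make C1-C3 the more developed bond. It reasoned that C4 should have its charge spread into the phenyl ring. The forecaster expected the fluoromethyl group on C5 to keep C4-C5 back as well. It guessed a length for each, shorter for C1-C3 and longer for C4-C5.

The last question was where the transition state should sit. The forecaster reasoned that a strongly exothermic ring formation should place it on the reactant side. The forecaster pictured both distances far from their bonded values. It concluded that this transition state should be early.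

Now to the calculation. In the computed profile, the path runs in one stage. Before any energy, a convention: unless the sentence names something else, read every energy as electronic energy at ωB97X-D/def2-TZVP on geometries from B3LYP-D3(BJ)/def2-SVP in the gas phase and every barrier as measured from the complex of the two partners. The calculation gives a barrier that comes to 3.5 kcal/mol in electronic energy above the complex of the two partners at ωB97X-D/def2-TZVP//B3LYP-D3(BJ)/def2-SVP in the gas phase. The blind forecast of 12.0 kcal/mol for the barrier in electronic energy above the complex of the two partners at ωB97X-D/def2-TZVP//B3LYP-D3(BJ)/def2-SVP in the gas phase was 8.5 kcal/mol too high.

Next, take the cost of reshaping the two partners. The electronic distortion energy of partner A at B3LYP-D3(BJ)/def2-SVP in the gas phase, 3.7 kcal/mol, and that of partner B, 4.7 kcal/mol, are about the same. Beside these stands an electronic interaction energy of -14.5 kcal/mol between the two distorted partners at the transition state at B3LYP-D3(BJ)/def2-SVP in the gas phase. On the frontier orbitals, the gap from the HOMO of partner B to the LUMO of partner A at B3LYP-D3(BJ)/def2-SVP, 6.7 eV, is larger than the gap from the HOMO of partner A to the LUMO of partner B at B3LYP-D3(BJ)/def2-SVP, 4.4 eV. For the step from end to end, the computed figure is a reaction energy that comes to -82.5 kcal/mol in electronic energy between the minima at the two ends of the path at ωB97X-D/def2-TZVP//B3LYP-D3(BJ)/def2-SVP in the gas phase.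

Let us turn to the geometry of the saddle point. Take the bond from the methylene end: the optimised structure has a C1-C3 distance of 2.43 Å at the transition state. The forecast of 2.20 Å for C1-C3 was 0.23 Å too short. The bond at the phenyl-bearing end shows a C4-C5 distance of 2.62 Å. The forecast of 2.45 Å for C4-C5 was 0.17 Å too short. For scale, the finished ring has a C1-C3 distance of 1.50 Å at the product end of the path and a C4-C5 distance of 1.51 Å.

How far have the bonds come at that point? The charges are IAO charges and the bond orders are of Wiberg's kind, in the IAO basis, at B3LYP-D3(BJ)/def2-SVP. The saddle point has C1-C3 with a bond order of 0.22 at the transition state and C4-C5 with a bond order of 0.15. The bonds already present in the partners appear as C5-C3 with a bond order of 2.64, C4-N6 with a bond order of 1.29 and C1-N6 with a bond order of 1.35. C1-C3 has made 18% of its change in bond order, and C4-C5 has made 13% of its change in bond order. The two forming bonds have made 15% of their change in bond order on average. As for the look of the transition state, the blind forecast that the transition state would be early holds: this is an early transition state.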